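In the reaction `CS[C@H]1C[C@@H:7]2[N:6]=[N:1][C@H:8]1[CH:2]=[N:3]2>>CS[C@H]1C[CH:7]=[N:3][CH:2]=[CH:8]1.[N:1]#[N:6]` the bonds that have to break are C8-N1 and N6-C7. The step drawn here, read from left to right, is a retro-Diels-Alder loss of dinitrogen from the bicyclic adduct of an azine and an alkene. The reactant `CS[C@H]1C[C@H:7]2[N:3]=[CH:2][C@@H:8]1[N:1]=[N:6]2` is a bicycle with C7 and C8 as bridgeheads, joined by three bridges of two atoms each: N1 and N6, doubly bonded to each other; C2 and N3, an imine unit with its double bond between them; and a saturated two-carbon bridge. Each pair of bridges closes a six-membered ring with the bridgeheads. C8 carries one hydrogen and is bonded to N1, C2 and the ring carbon bearing the methylthio group. C7 carries one hydrogen and is bonded to N6, N3 and the methylene carbon of the saturated bridge. Loss of both bonds frees N1 and N6 as `N#N`, in which their double bond has become a triple bond. The other product, `CS[C@@H]1[CH:8]=[CH:2][N:3]=[CH:7]C1`, is a six-membered ring with N3 as its single nitrogen atom. No bond joins two atoms that were apart in the reactant. Inside this ring C8-C2 and C7-N3 each rise to a double bond, and N3-C2 drops to a single bond. Electronic energies in the gas phase are used throughout; each reaction energy is taken between the separate, relaxed molecules of the two sides; one set of geometries, optimised at B3LYP-D3(BJ)/def2-SVP, serves both levels. This step's reaction energy is -33.8 kcal/mol at B3LYP-D3(BJ)/def2-SVP and -38.9 kcal/mol at B3LYP-D3(BJ)/def2-TZVP, a shift of -5.1 kcal/mol. In this class, with 538 steps counted, the median shift is -5.9 kcal/mol and eight of ten fall between -6.4 kcal/mol and -5.3 kcal/mol; this step is among those counted and lies over that span. Given a further step of the class, the class's rule gives its reaction energy at B3LYP-D3(BJ)/def2-TZVP as the one at B3LYP-D3(BJ)/def2-SVP less 5.9 kcal/mol, give or take 0.6 kcal/mol (how far the span above reaches from its median); such a margin covers the move from one level to the other and says nothing of the error left at the second. Applied to this step, the rule turns -33.8 kcal/mol into -39.7 kcal/mol (less 5.9 kcal/mol); the calculation at B3LYP-D3(BJ)/def2-TZVP has -38.9 kcal/mol; the difference, 0.8 kcal/mol, is outside the margin.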